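`[CH2:3]=[O+:7][O-:9].c1ccc(S[CH:2]=[CH2:4])cc1>>c1ccc(S[CH:2]2[CH2:3][O:7][O:9][CH2:4]2)cc1`

`[CH2:3]=[O+:7][O-:9].CC(C)(C)[CH:2]=[CH2:4]>>CC(C)(C)[CH:2]1[CH2:3][O:7][O:9][CH2:4]1`

The two reactions shown share their class: either one, taken from left to right as drawn, is a 1,3-dipolar cycloaddition of a carbonyl oxide to an alkene.

Both reactions start from the same carbonyl oxide: its methylene carbon C3 is double-bonded to the positively charged oxygen O7, which is bonded to the negatively charged oxygen O9. Beside it on the left-hand side of each reaction stands an alkene with the carbons C2 and C4. The right-hand side of each holds a single molecule, a five-membered ring that runs from C2 through C3, O7, O9 and C4 back to C2, and the charges on O7 and O9 are gone. Two bonds form, the same two in both reactions: C3-C2 and O9-C4. C3-O7 drops to a single bond, and so does C2-C4. The one group that is changed stands on C2: in the phenylthio member a phenyl ring bonded through sulfur, in the tert-butyl member a carbon bearing three methyl groups. On the left-hand side it sits on the alkene carbon C2. On the right-hand side it sits on the ring carbon C2. That places it directly on an atom whose bonds change, and C4, the carbon of the other new bond, is next to that atom.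

Which member has the lower, that is the more negative, reaction energy is said only for differences above 1.0 kcal/mol; the structures of reactants and products were optimised once, at B3LYP-D3(BJ)/def2-SVP, and their harmonic frequencies come from that level too; the four reaction energies are computed at B3LYP-D3(BJ)/def2-SVP for the gas phase; a reaction energy is, for both members, the difference between the separate, relaxed molecules of the two sides, left-hand side subtracted from right-hand side; the conditions behind a free energy are an ideal gas at 1 atm for each molecule, and 298.15 K; both reactions join two molecules into one; the entropy lost with the free motion of two molecules enters only the free energy, with a plus sign.

For the reaction energy in electronic energy the calculation returns -65.3 kcal/mol for the phenylthio member and -66.7 kcal/mol for the tert-butyl member; the difference comes to 1.4 kcal/mol, and the lower value belongs to the tert-butyl member.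

Taken in free energy, the reaction energy is -46.3 kcal/mol in the phenylthio member's case and -48.4 kcal/mol in the tert-butyl member's, so that the tert-butyl member lies 2.1 kcal/mol lower.

Run the tert-butyl member's reaction forwards and the phenylthio member's backwards, on paper: the energy of that exchange is the tert-butyl member's reaction energy less the phenylthio member's.

The step from electronic energy to free energy changes the reaction energy of the phenylthio member by +19.0 kcal/mol and that of the tert-butyl member by +18.3 kcal/mol: the difference goes from -1.4 kcal/mol to -2.1 kcal/mol, a change of 0.7 kcal/mol.

For 196 pairs from 175 reactions of the class, a pair's difference changes by a median of 0.4 kcal/mol, against 17.9 kcal/mol for a reaction energy alone, both as sizes; in eight pairs out of ten the change is 0.8 kcal/mol or less; for the 136 pairs that can be ranked in electronic energy, the ranking in free energy is the same in 121, reversed in none and too close to call in 15; this pair was itself counted.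

For a pair of the class that was not counted, estimate the difference in free energy by the one in electronic energy; eight times out of ten the two lie within 0.8 kcal/mol; of the 136 ranked pairs the ranking survives in 121; the 0.4 kcal/mol of a difference compares with 17.9 kcal/mol for a reaction energy on its own: at least double; whether the harmonic treatment is right in itself, these counts do not say.

The rule, applied to this pair, misses by 0.7 kcal/mol, within the 0.8 kcal/mol allowed; in electronic energy as in free energy, the lower reaction energy belongs to the tert-butyl member.

How often such an estimate holds was counted on some computed cases of the class; for further cases it may hold less often.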